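At the top of this climb, which bonds are moving: the two that join the molecules, or the two that release dinitrogen? The step as drawn is `CO[c:3]1nc[cH:9][n:7][n:1]1.CC(=O)OCC[C:8]#[CH:2]>>CO[c:3]1nc[cH:9][c:8](CCOC(C)=O)[cH:2]1.[N:7]#[N:1]`. As drawn, from left to right, this step is a Diels-Alder reaction of a triazine or pyridazine with an alkyne in which dinitrogen leaves in the same kinetic step. From the saddle point the path followed at this level leads down to the aromatic ring and dinitrogen and passes the bicyclic adduct's geometry without stopping at a minimum. In the drawing, partner A is `CO[c:3]1nc[cH:9][n:7][n:1]1`, which bears N1, C3, N7 and C9, and partner B is `[CH:2]#[C:8]CCOC(C)=O`, which bears C2 and C8.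

The ring of partner A has six atoms, three of them nitrogen. C3 carries the methoxy group and C9 a hydrogen; C2 carries a hydrogen and C8 the chain that ends in the ester group. Two bonds have to form, C3-C2 and C9-C8, and two have to break, C3-N1 and N7-C9; then N1 and N7 leave the ring as dinitrogen. Do the two new bonds move as a pair? Does the ring open at the same pace on both sides? And how much of all this has happened at the saddle point?

Start with the geometry. The optimised structure has lengths of 2.14 Å for C3-C2 and 2.12 Å for C9-C8 and 1.39 Å for C3-N1 and 1.38 Å for N7-C9 at the transition state. For scale, the new bonds reach C3-C2 at 1.41 Å at the product end of the path and C9-C8 at 1.40 Å. The ring bonds start from C3-N1 at 1.34 Å at the reactant end of the path and N7-C9 at 1.33 Å.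

Lengths alone leave a question open: how far has each bond come? Charges are IAO charges and bond orders are Wiberg bond orders in the IAO basis. C3-C2 has made 26% of its change in bond order at the transition state, and C9-C8 has made 26% of its change in bond order. Of the bonds that break, C3-N1 has made 14% of its change in bond order, and N7-C9 has made 17% of its change in bond order. On average the four forming and breaking bonds stand at 21% of their change in bond order, and the transition state is early.

What is the order of events? The path runs in two stages through a single transition state, with no minimum between them. Within each pair, along the path C9-C8 and C3-C2 change together, and along the path N7-C9 and C3-N1 change together. Between the pairs, along the path C3-C2 changes before C3-N1, and along the path N7-C9 lags behind C9-C8.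

Back to the motion at the top. The saddle point has a single imaginary frequency of 517i cm-1. C3-C2 makes up 47% of the stretching of the four forming and breaking bonds in the imaginary mode, and C9-C8 makes up 49% of the stretching of the four forming and breaking bonds in the imaginary mode. For the ring bonds, C3-N1 makes up 2% of the stretching of the four forming and breaking bonds in the imaginary mode, and N7-C9 makes up 2% of the stretching of the four forming and breaking bonds in the imaginary mode.

Which partner gives electrons? Partner B has given up 0.04 e of charge at the transition state, and partner A has taken up 0.04 e of charge at the transition state.

Now the cost. What follows is electronic energy at B3LYP-D3(BJ)/def2-SVP in the gas phase, with each barrier counted from the complex of the two partners, wherever nothing else is named. The calculation gives a barrier of 32.6 kcal/mol in electronic energy above the complex of the two partners at B3LYP-D3(BJ)/def2-SVP in the gas phase. What does bending each partner into shape take? The electronic distortion energy of partner A at B3LYP-D3(BJ)/def2-SVP in the gas phase, 23.5 kcal/mol, is larger than that of partner B, 14.1 kcal/mol. And where does the step end? It closes with a reaction energy that comes to -87.8 kcal/mol in electronic energy between the minima at the two ends of the path at B3LYP-D3(BJ)/def2-SVP in the gas phase.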